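`COC(=O)[C:3]1=[C:9](C)[CH2:8][S:7](=O)(=O)[CH2:4]1>>COC(=O)[C:3]([C:9](C)=[CH2:8])=[CH2:4].O=[S:7]=O`

`CCC(=O)[C:3]1=[C:9](C)[CH2:8][S:7](=O)(=O)[CH2:4]1>>CCC(=O)[C:3]([C:9](C)=[CH2:8])=[CH2:4].O=[S:7]=O`

Read from left to right, both reactions drawn here are of one class: each is a cheletropic loss of sulfur dioxide from a 3-sulfolene to a diene.

The single change between the two structures lies in the group on C3: the methoxycarbonyl member carries a methoxycarbonyl group there, the propanoyl member a propanoyl group, each joined to C3 through its carbonyl carbon. The rest of the drawing is the same in both. Each reactant is a five-membered cyclic sulfone with one carbon-carbon double bond in the ring. Going round the ring of either member, C3 is double-bonded to C9, which bears a methyl group; C9 is joined to the methylene C8, C8 to the sulfur S7, which carries two oxygens, S7 to the methylene C4, and C4 back to C3. In both reactions two bonds break, C8-S7 and C4-S7, and none forms. As drawn, C8-C9 rises to a double bond, C3-C4 rises to a double bond and C9-C3 drops to a single bond. The changed group stands on an atom of these last two bonds, next to C4, which is an end of the breaking bond C4-S7. The products are sulfur dioxide, which takes S7 with its two oxygens, and a diene with the carbon chain C4, C3, C9, C8.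

For either member a barrier is the height above the reactant at its lowest located minimum; a gap is called only where it is larger than 1.0 kcal/mol; electronic energy and the gas phase apply to every barrier here; both levels use one set of geometries, optimised at B3LYP-D3(BJ)/def2-SVP. The methoxycarbonyl member comes to a barrier of 22.4 kcal/mol at B3LYP/def2-SVP, the propanoyl member to one of 21.8 kcal/mol: 0.6 kcal/mol apart, and so too close to call. At B3LYP-D3(BJ)/def2-SVP the barrier is 22.4 kcal/mol for the methoxycarbonyl member and 21.1 kcal/mol for the propanoyl member; the gap is 1.3 kcal/mol, and the lower barrier is the propanoyl member's. The methoxycarbonyl member's barrier moves by 0.0 kcal/mol from B3LYP/def2-SVP to B3LYP-D3(BJ)/def2-SVP, the propanoyl member's by -0.7 kcal/mol; the gap between the two, counted as the propanoyl member's barrier less the methoxycarbonyl member's, changes from -0.6 kcal/mol to -1.3 kcal/mol, by 0.7 kcal/mol. Among 438 counted pairs that 294 reactions of the class form, the same change of level moves a barrier by 0.6 kcal/mol in the median and a pair's gap by 0.5 kcal/mol, sizes without sign; eight of ten gaps move by 1.1 kcal/mol or less; 287 of the pairs have a gap that is called at B3LYP/def2-SVP: at B3LYP-D3(BJ)/def2-SVP the order is kept in 233 of these, turned round in none and too close to call in 54; this pair is one of those counted. As for a further pair of this class, take the gap at B3LYP/def2-SVP as the estimate of the gap at B3LYP-D3(BJ)/def2-SVP, usually to within 1.1 kcal/mol; a single barrier moves further, though by less than twice as much: 0.6 kcal/mol in the median against 0.5 kcal/mol; these numbers leave aside how near either level comes to the truth. This pair's gap moves by 0.7 kcal/mol, within the allowance of 1.1 kcal/mol; too close to call at B3LYP/def2-SVP, the pair's order is called at B3LYP-D3(BJ)/def2-SVP: the propanoyl member has the lower barrier.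

How often such an estimate holds was counted on some computed cases of the class; for further cases it may hold less often.

The barriers are better taken from ωB97M-V/def2-TZVP, which on the same geometries gives 36.1 kcal/mol for the methoxycarbonyl member and 35.0 kcal/mol for the propanoyl member.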